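In `CC[O:8][C:4]1(CCOC)[N:2]=[N:5]1>>CC[O:8][C:4]CCOC.[N:2]#[N:5]` two bonds have to break, C4-N2 and C4-N5. The step drawn here, read from left to right, is a loss of dinitrogen from a diazirine to a carbene. The reactant `CC[O:8][C:4]1(CCOC)[N:2]=[N:5]1` holds a three-membered ring made of C4, N2 and N5, with N2 and N5 joined to each other by a double bond and each joined to C4 by a single bond. Outside the ring, C4 carries two substituents. One is an ethoxy group, attached through O8. The other is a methoxyethyl chain, attached through its methylene end, with two methylene groups between C4 and the ether oxygen. Both ring bonds to C4 are lost in the same step, which opens the ring and releases N2 and N5 as `[N:2]#[N:5]`, with N2-N5 drawn as a triple bond. What stays behind is the carbene `CC[O:8][C:4]CCOC`, in which C4 bears just two groups: O8 of the ethoxy group and the methylene end of the chain. Counted from the reactant at its lowest located minimum: electronic energies, gas phase, geometries from B3LYP-D3(BJ)/def2-SVP throughout. The barrier of this step: 33.9 kcal/mol at M06-2X/def2-TZVP; 31.8 kcal/mol at ωB97M-V/def2-TZVP; the move, -2.1 kcal/mol. Computed alike, 106 steps of its class show a median move of -2.1 kcal/mol; eight of ten of those steps lie between -2.4 kcal/mol and -1.8 kcal/mol: this step lies inside that span. What carries over to a next step computed alike is the barrier at M06-2X/def2-TZVP plus the class's median, with an allowance of 0.3 kcal/mol, as an estimate of the barrier at ωB97M-V/def2-TZVP: for eight of ten or more of the counted steps the allowance was enough. Left as they are, this step's two barriers are 2.1 kcal/mol apart; counting the median in, the sum is 31.8 kcal/mol, the distance 0.0 kcal/mol: within the allowance. The 106 steps counted include this step.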